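A para-chlorophenyl ring on one partner, a methyl group and a bromine on the other: these are the groups that stand on the reacting carbons in `Clc1ccc([C:1]#[N+:7][S-:4])cc1.C[C:2]#[C:3]Br>>C[c:2]1[s:4][n:7][c:1](-c2ccc(Cl)cc2)[c:3]1Br`. As drawn, from left to right, this step is a 1,3-dipolar cycloaddition of a nitrile sulfide to an alkyne.

In the nitrile sulfide, the aryl ring is attached to C1, a triple bond joins C1 to N7, N7 carries a formal positive charge, and S4, at the end of the chain, carries a formal negative charge. The second molecule is a small alkyne: C2 carries the methyl group, C3 carries the bromine, and a triple bond joins the two. The product is an isothiazole, a ring of five atoms with no formal charges, in which S4 is bonded to both N7 and C2. Two new bonds appear on the product side. C1-C3 forms between the nitrile carbon and the bromine-bearing alkyne carbon, and S4-C2 forms between the sulfur end and the methyl-bearing alkyne carbon. C1-N7 and C3-C2, drawn triple on the left, are drawn as ring bonds on the right. No atom is lost: the product holds every atom of both reactants. In the product, the bromine-bearing C3 has the aryl-bearing C1 on one side and the methyl-bearing C2 on the other.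

The geometries come from B3LYP-D3(BJ)/def2-SVP and stay the same at both levels; the comparison is of electronic energies in the gas phase; by reaction energy is meant the difference between the separate, relaxed molecules of the two sides. The reaction energy of this step is -71.5 kcal/mol at B3LYP/def2-SVP, -81.8 kcal/mol at B3LYP-D3(BJ)/def2-SVP, a shift of -10.3 kcal/mol. In this class, with 396 steps counted, shifts run from -10.6 kcal/mol to -7.0 kcal/mol in eight cases of ten, with a median of -8.8 kcal/mol; this step, one of those counted, lies inside that span. Given a further step of the class, take 8.8 kcal/mol off the value at B3LYP/def2-SVP, and the result estimates its reaction energy at B3LYP-D3(BJ)/def2-SVP, allowing 1.8 kcal/mol, as far as that span reaches from the median; the margin tells how well the one level can stand in for the other in this class, not how accurate either is. Worked on this step, -71.5 kcal/mol less 8.8 kcal/mol makes -80.3 kcal/mol, where B3LYP-D3(BJ)/def2-SVP gives -81.8 kcal/mol, 1.5 kcal/mol away, inside the margin.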